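`C[C:5](=O)[O:4]/[CH:7]=[N:6]/c1ccccc1>>C[C:5](=O)[N:6](c1ccccc1)[CH:7]=[O:4]`

`C[C:5](=O)[O:4]/[CH:7]=[N:6]/c1ccc(Cl)cc1>>C[C:5](=O)[N:6](c1ccc(Cl)cc1)[CH:7]=[O:4]`

The pair shown is made of two reactions of a single class: each time, from left to right as drawn, a Mumm rearrangement.

The single change between the two structures is one atom on the ring: the phenyl member has hydrogen at the position where the 4-chlorophenyl member has chlorine. On the left-hand side of each reaction stands one molecule. Its acetyl carbon C5 is bonded to O4, O4 is bonded to C7, C7 carries one hydrogen and a double bond to N6, and N6 carries the ring. The right-hand side is again one molecule. There N6 carries three groups: the ring, the acetyl group through C5, and the formyl group through C7, whose oxygen is O4. In both members, N6-C5 is the new bond on the right-hand side, and O4-C5 is lost. C7-O4 rises to a double bond, and C7-N6 drops to a single bond. The ring is bonded directly to N6 on each side, and N6 is an atom whose bonds change. The chlorine of the 4-chlorophenyl member sits further off, on the ring carbon opposite the one bonded to N6, on the left-hand side and on the right-hand side.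

Structures are not part of the comparison: reactants and products are those of B3LYP-D3(BJ)/def2-SVP, and so are the harmonic frequencies; two reaction energies within 1.0 kcal/mol of each other are too close to call; otherwise the more negative one is named as the lower; one definition serves both members: right-hand side less left-hand side, taken between the reactant and the product, each at its lowest located minimum; the four reaction energies are computed at B3LYP-D3(BJ)/def2-SVP for the gas phase; in the free energies the temperature is 298.15 K and each molecule is an ideal gas at 1 atm.

In electronic energy, -17.5 kcal/mol is computed as the reaction energy of the phenyl member, -13.3 kcal/mol as that of the 4-chlorophenyl member; the difference comes to 4.2 kcal/mol, and the lower value belongs to the phenyl member.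

In free energy the reaction energy of the phenyl member is -16.8 kcal/mol and that of the 4-chlorophenyl member -12.8 kcal/mol: the phenyl member is lower in reaction energy by 4.0 kcal/mol.

Subtracting the phenyl member's reaction energy from the 4-chlorophenyl member's gives the energy of a formal exchange: the 4-chlorophenyl member's reaction forwards, the phenyl member's backwards.

The shifts from electronic energy to free energy are +0.7 kcal/mol (the phenyl member) and +0.5 kcal/mol (the 4-chlorophenyl member); that takes the difference from +4.2 kcal/mol to +4.0 kcal/mol: a change of 0.2 kcal/mol.

In this class, where 141 pairs of 117 reactions are counted, one reaction energy shifts by 1.6 kcal/mol and a pair's difference by 0.6 kcal/mol (median sizes); in eight pairs out of ten the difference changes by 1.0 kcal/mol at most; of 100 pairs with a lower member in electronic energy, that member is still the lower in free energy in 95, the other one in none, and the call is too close in 5; the pairs counted for the class include this pair.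

For one more pair from the class, the difference in electronic energy is kept as the estimate in free energy, with 1.0 kcal/mol either way covering eight cases out of ten; the lower member stays the lower in 95 of 100 pairs that can be ranked; a difference changes by 0.6 kcal/mol in the median, a reaction energy on its own shifts by 1.6 kcal/mol: at least twice as much; agreement between the two settings is counted; the accuracy of the harmonic treatment is a separate matter.

For this pair the rule is off by 0.2 kcal/mol, a miss within the 1.0 kcal/mol that covers eight pairs in ten; and the phenyl member keeps the lower reaction energy from electronic energy to free energy.

How often such an estimate holds was counted on some computed cases of the class; for further cases it may hold less often.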